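Here is what we have drawn on the board: `N(C(N/N=C1/c2c(cc(OC)c(c2)OC)CC1)=S)C[CH:8]=[CH2:2].c1(ccc(cc1)F)[C:3]#[N+:6][O-:9]>>C1C/C(=N\NC(=S)NC[C@@H:8]2[O:9][N:6]=[C:3](c3ccc(F)cc3)[CH2:2]2)c2c1cc(OC)c(c2)OC`. On the left stands the substrate, with an allyl group on a thiourea nitrogen. The double bond of that allyl group joins C8 and the terminal carbon C2. Beside it stands the fluorophenyl nitrile oxide, a chain of C3, N6 and O9 with the aryl ring on C3. The two methoxy groups and the bicyclic end of the substrate are drawn the same on both sides. On the right the two molecules have become one, and that molecule carries a new five-membered ring. Two bonds form, C2-C3 and C8-O9. This is a cycloaddition of a nitrile oxide to a terminal alkene.

Before we look at any calculated number, let us hear the forecast. The forecaster had the drawings, the changing bonds, the method and what was asked, and no number. The forecaster reasoned that the alkene would be unactivated because a methylene group would insulate it from the thiourea nitrogen. It expected the para-fluorophenyl group to change the reactivity of the dipole only slightly. The forecaster argued that the large flexible substrate could help. It expected the thiourea nitrogen-hydrogen groups to reach for the negatively charged oxygen of the nitrile oxide. The aromatic rings should add contact at the saddle point. The forecaster concluded that both effects should lower the apparent barrier. For the geometry, the forecaster reasoned that C2-C3 should be the shorter contact, because C3 would be the main site of orbital overlap and C2 would carry no substituent. It expected C8-O9 to be the longer contact, since oxygen would interact in a more diffuse and polarised way and C8 would bear the alkyl chain.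

Let us now put the calculation up beside all this. The structures and energies were obtained with OrbMol v2, a neural network potential. The potential aims to copy ωB97M-V/def2-TZVPD. Energies and geometries both include a correction from a small network trained on related steps at the potential's target DFT level. Numbers mean gas-phase electronic energy, counted from the separate molecules.

We begin with the height of the climb. The computation gives an activation barrier of 6.9 kcal/mol. The blind guess of 8.0 kcal/mol for the barrier was 1.1 kcal/mol too high. The barrier comes from a single starting conformer.

For the step as a whole we write down an energy of reaction of -57.4 kcal/mol, between the separated, relaxed molecules of both sides.

Now we look at the bonds themselves. GFN2-xTB supplied the Wiberg bond orders and the charges. For the two new bonds we note a bond order of 0.26 for C2-C3 in the transition structure and a bond order of 0.19 for C8-O9. Beside them on the board go a bond order of 1.70 for C2-C8, a bond order of 2.06 for C3-N6 and a bond order of 1.39 for N6-O9.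

Then we turn to the charges: the substrate has given up electron density at the transition state, and the fluorophenyl nitrile oxide has taken up electron density at the saddle point.

For comparison, the finished ring has C2-C3 of length 1.51 Å at the path's product end and a C8-O9 distance of 1.44 Å at the product end of the path.

That leaves the two contacts at the saddle point, taken one at a time. The computed structure has C2-C3 at 2.20 Å at the saddle point. The forecast of 2.25 Å for C2-C3 lay 0.05 Å too long. Across the other side of the forming ring we read a C8-O9 distance of 2.27 Å at the transition state. The forecast of 2.40 Å for C8-O9 turned out 0.13 Å too long.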